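`Fc1ccc([C:1]#[N+:3][CH-:4][C:6]2=[C:7]([CH3:5])CCC2)cc1`

Swap the group on C1: how far does the barrier of this step move?

Write out the 4-fluorophenyl member with its labels, `Fc1ccc([C:1]#[N+:3][CH-:4][C:6]2=[C:7]([CH3:5])CCC2)cc1>>Fc1ccc(/[CH:1]=[N:3]/[CH:4]=[C:6]2/CCC[C:7]2=[CH2:5])cc1`, and beside it the propyl member, `CCC[C:1]#[N+:3][CH-:4][C:6]1=[C:7]([CH3:5])CCC1>>CCC/[CH:1]=[N:3]/[CH:4]=[C:6]1/CCC[C:7]1=[CH2:5]`. Everything outside the group on C1 is drawn alike in the two. C1 carries the group and is bonded to N3, N3 is bonded to C4, C4 to C6, and C6 to C7 inside the ring. C7 carries the methyl carbon C5, which carries H5.

Reading across the arrow, H5 moves from C5 to C1: H5-C5 breaks and H5-C1 forms. C5-C7 rises to a double bond, C6-C4 rises to a double bond, C7-C6 drops to a single bond, and C1-N3 drops from a triple to a double bond. The one change, propyl for 4-fluorophenyl, sits on C1 itself, an atom that gains a bond.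

Open points: in which direction does the barrier shift? How long is the new bond at C1 in each member at the saddle point, and how long is the bond it replaces? Is H5 handed over evenly? Where does each step end?

Energies need a convention. Unless something else is named, an energy here is an electronic energy at ωB97M-V/def2-TZVP on geometries from B3LYP-D3(BJ)/def2-SVP in the gas phase and a barrier is counted from the reactant at its lowest located minimum. Now the barrier itself. Going from the propyl member to the 4-fluorophenyl member raises the barrier in electronic energy above the reactant at its lowest located minimum at ωB97M-V/def2-TZVP//B3LYP-D3(BJ)/def2-SVP in the gas phase by 1.1 kcal/mol, from 17.0 kcal/mol to 18.1 kcal/mol.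

Next, the two saddle points. The group stands on C1. The bond to ask about next is H5-C1, with H5-C5 beside it. In the optimised structures, H5-C1 at the transition state of the propyl member, 1.39 Å, is longer than H5-C5, 1.33 Å. For the other member, H5-C1 at the transition state of the 4-fluorophenyl member, 1.42 Å, is longer than H5-C5, 1.31 Å.

How far has each bond come on its way from reactant to product? Bond orders are Wiberg bond orders in the IAO basis, at B3LYP-D3(BJ)/def2-SVP. H5-C5 and H5-C1 are about equally far along at the transition state of the propyl member. At the transition state of the 4-fluorophenyl member, H5-C5 and H5-C1 are about equally far along. Setting the pair side by side, the two members are about the same in the H5-C1 distance, the H5-C5 distance, the share of its change in bond order that H5-C1 has made and the share of its change in bond order that H5-C5 has made, all at the transition state.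

And the place of the saddle point on the path? The transition state is central in both members.

Then the far end of the step. Both products are drawn with C5 as a methylene end on C7 and with the former H5 on C1. The reaction energy in electronic energy between the reactant and the product, each at its lowest located minimum at ωB97M-V/def2-TZVP//B3LYP-D3(BJ)/def2-SVP in the gas phase for the propyl member, -23.8 kcal/mol, and that for the 4-fluorophenyl member, -24.6 kcal/mol, are about the same.

For the last line of these notes, a second pair of barriers: the barrier in electronic energy above the reactant at its lowest located minimum at B3LYP-D3(BJ)/def2-SVP in the gas phase for the propyl member, 14.1 kcal/mol, and that for the 4-fluorophenyl member, 14.7 kcal/mol, are about the same.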